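Student: What has to happen to the bonds in `[CH:4]#[N+:6][S-:9].C1C[C:5](=[O:8])CCO1>>C1C[C:5]2(CCO1)[CH:4]=[N:6][S:9][O:8]2`?

Tutor: Two bonds have to form, C4-C5 and S9-O8, and none breaks outright. C5-O8 drops to a single bond, and C4-N6, drawn triple on the left, is drawn double on the right. As drawn, from left to right, this step is a 1,3-dipolar cycloaddition of a nitrile sulfide to a carbonyl group. This way round is one of two ways in which these two partners could add; calculation alone does not settle which way such partners take in an experiment. Partner A is `[CH:4]#[N+:6][S-:9]`, which bears C4, N6 and S9, and partner B is `[O:8]=[C:5]1CCOCC1`, which bears C5 and O8.

Look at the atoms as drawn. In partner A, C4 carries one hydrogen, N6 stands in the middle with a formal positive charge, and S9 stands at the end with a formal negative charge. Partner B is a six-membered ring with one oxygen in the ring, and C5 and O8 are its carbonyl group. The product holds a new five-membered ring beside the old one. Going round that new ring, you meet C4, N6, S9, O8 and C5.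

How long are the new bonds at the saddle point? The optimised structure has C4-C5 at 1.97 Å and S9-O8 at 2.56 Å at the transition state. Set beside these stand a C4-C5 distance of 1.53 Å at the product end of the path and an S9-O8 distance of 1.72 Å.

How far has each bond come? For this question, bond orders are Wiberg bond orders in the IAO basis and charges are IAO charges, at B3LYP-D3(BJ)/def2-SVP. The saddle point has a C4-C5 bond order of 0.42 at the transition state and an S9-O8 bond order of 0.24. C4-C5 has made 43% of its change in bond order, and S9-O8 has made 28% of its change in bond order. C4-C5 is further along than S9-O8 at the transition state. The saddle point is early, and the path has a single stage.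

Where does charge move as the partners meet? S9 carries a charge of -0.10 e on S9 at the reactant end of the path and a charge of 0.23 e on S9 at the transition state. On the carbonyl group, O8 carries a charge of -0.39 e on O8 at the reactant end of the path and a charge of -0.47 e on O8 at the transition state.

Energies enter now, and unless something else is named, barriers are counted from the separated molecules and given in free energy (low modes after Grimme, 1 atm), in the gas phase, at ωB97M-V/def2-TZVP//B3LYP-D3(BJ)/def2-SVP. What does it cost to bend each partner into shape? Partner A needs 17.8 kcal/mol of electronic energy to distort partner A into its transition-state shape at B3LYP-D3(BJ)/def2-SVP in the gas phase. Partner B needs 13.1 kcal/mol of electronic energy to distort partner B into its transition-state shape at B3LYP-D3(BJ)/def2-SVP in the gas phase. Once those shapes are reached, the calculation finds an electronic interaction energy of -15.1 kcal/mol between the two distorted partners at the transition state at B3LYP-D3(BJ)/def2-SVP in the gas phase.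

How high is the barrier? The step has a barrier of 33.5 kcal/mol above the separated molecules, in free energy (low modes after Grimme, 1 atm) at ωB97M-V/def2-TZVP//B3LYP-D3(BJ)/def2-SVP in the gas phase.

And where does the step end? The calculation closes it with a reaction energy that comes to -10.6 kcal/mol between the separate, relaxed molecules of the two sides, in free energy (low modes after Grimme, 1 atm) at ωB97M-V/def2-TZVP//B3LYP-D3(BJ)/def2-SVP in the gas phase.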